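In the nitrone `C/[CH:2]=[N+:9](/C)[O-:6]`, C2 carries a methyl group and one hydrogen and is double-bonded to N9; N9, formally positive, carries a second methyl group and O6, which bears the formal negative charge. The alkyne `COC(=O)OC[C:5]#[CH:4]` is terminal: C4 carries one hydrogen, and C5 carries a methylene group. The oxygen on that methylene group links it to a carbonyl carbon, and this carbon carries a methoxy group, which makes the substituent a methyl carbonate. Two bonds form as drawn: C2-C4 joins the carbon end of the nitrone to the unsubstituted alkyne carbon, and O6-C5 joins the oxygen end of the nitrone to the substituted alkyne carbon. At the same atoms, C2-N9 drops to a single bond and C4-C5 drops to a double bond. The product `COC(=O)OC[C:5]1=[CH:4][C@H:2](C)[N:9](C)[O:6]1` holds a new five-membered ring of C2, C4, C5, O6 and N9 and has no formal charge on any atom; C2 now bears four different groups and is drawn as a single stereocentre.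

This reaction's class has a card (a summary in numbers, counted over reactions of one class), which rests on 55 reactions of our own computing; each is, as drawn, a 1,3-dipolar cycloaddition of a nitrone to an alkyne; without exception they pair a nitrone with a terminal alkyne; of each the card counts the path that bonds the substituted carbon of the alkyne to the oxygen end of the dipole. At ωB97M-V/def2-TZVP//B3LYP-D3(BJ)/def2-SVP in the gas phase, all energies are electronic; a barrier counts from the separated molecules. On the card the middle eight tenths of the barriers run from 8.0 kcal/mol to 12.7 kcal/mol, around a median of 10.6 kcal/mol. For a member left out, the estimate by the others' median lies 1.5 kcal/mol from its calculated barrier on the mean; it comes within two kcal/mol for 67% of the members. Made without this reaction, the estimate is 10.5 kcal/mol. Calculated, this reaction's barrier is 10.9 kcal/mol. Of the card's barriers eight in ten fill a range, and this one lies inside it. The estimate stands 0.4 kcal/mol too low, which is smaller than the 1.5 kcal/mol that the card errs by on the mean. At the saddle point, for C2-C4 the card's middle eight tenths run from 2.13 Å to 2.20 Å, the card's estimate is 2.16 Å, the calculated length 2.16 Å; for O6-C5 the card's middle eight tenths run from 2.07 Å to 2.24 Å, the card's estimate is 2.16 Å, the calculated length 2.17 Å.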